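The bonds to be made and broken carry their atom labels in the reaction as drawn: `C[S@@:3]([CH2:8][CH3:6])=[N:7]S(=O)(=O)c1cccc(Cl)c1>>[CH2:6]=[CH2:8].C[S:3][NH:7]S(=O)(=O)c1cccc(Cl)c1`. As drawn, from left to right, this step is a syn elimination of a sulfilimine over five centres, the nitrogen taking the beta hydrogen, giving an alkene and a sulfenamide.

One molecule stands on the left, a sulfilimine whose sulfur, S3, carries a methyl group, an ethyl group and a doubly bonded nitrogen, N7. The ethyl group is joined to S3 through C8, and its other carbon, C6, is the methyl end that bears H6. N7 carries a sulfonyl group, and the sulfonyl sulfur carries a benzene ring with a chlorine in the meta position. S3 is drawn as a stereocentre, with a defined configuration; the stereo mark appears on the left side alone.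

Two molecules stand on the right. One is ethene, made up of C6, C8 and their hydrogens. The other is a sulfenamide: S3 carries the methyl group and N7, while N7 carries the sulfonyl group and the former H6.

H6-N7 is the one new bond on the product side. H6-C6 is gone, with H6 passing from carbon to nitrogen. C8-S3 is gone as well, and this cuts the two-carbon unit loose from sulfur. C6-C8 rises to a double bond. The sulfur-nitrogen link is drawn double on the left and single on the right. C6 carries three hydrogens on the left, H6 among them, and two on the right. S3 has three neighbours on the left and two on the right, and N7 has two on the left and three on the right.

By reaction energy is meant the difference between the separate, relaxed molecules of the two sides; the comparison is of electronic energies in the gas phase; the geometries come from B3LYP-D3(BJ)/def2-SVP and stay the same at both levels. For this step the calculation gives a reaction energy of 0.9 kcal/mol at B3LYP-D3(BJ)/def2-SVP and of 5.4 kcal/mol at B3LYP-D3(BJ)/def2-TZVP, a shift of +4.5 kcal/mol. Over 39 counted steps of this class, the median shift is +3.2 kcal/mol, with eight of ten between +2.1 kcal/mol and +4.9 kcal/mol; this step is among those counted and lies inside that span. Given a further step of the class, its reaction energy at B3LYP-D3(BJ)/def2-SVP plus 3.2 kcal/mol stands for the one at B3LYP-D3(BJ)/def2-TZVP, usually to within 1.7 kcal/mol (how far that span reaches from its median); what the margin covers is the shift's spread among the counted steps, not the error of either level. This step by the rule: 0.9 kcal/mol plus 3.2 kcal/mol comes to 4.1 kcal/mol; the value computed at B3LYP-D3(BJ)/def2-TZVP is 5.4 kcal/mol; the difference, 1.3 kcal/mol, is inside the margin.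

How often such an estimate holds was counted on some computed cases of the class; for further cases it may hold less often.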